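I start with the bonds to be made and broken, and I read them off this drawing: `O=c1o[cH:9][cH:3][cH:6][cH:5]1.Cc1ccc([CH:2]=[CH2:1])cc1>>Cc1ccc([C@H:2]2[C@@H:5]3C(=O)O[C@@H:9]([CH:3]=[CH:6]3)[CH2:1]2)cc1`. C5-C2 forms. C9-C1 forms. Those are the two new bonds, and the drawing shows no bond breaking outright. The rest is a reshuffling of double bonds. C2-C1 drops to a single bond. C5-C6 drops to a single bond. C3-C9 drops to a single bond. C6-C3 rises to a double bond. C2 carries the methyl-substituted benzene ring, and C1 is the methylene end. The ring of the pyrone holds six atoms, one of them oxygen. In the product the carbonyl carbon and the ring oxygen link C5 and C9 as a bridge.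

The step drawn here, read from left to right, is a Diels-Alder reaction of a 2-pyrone with an alkene.

One saddle point joins these structures. How high is it? Height above what? And does the number stay put when the energy method changes on the same geometries? I fix my terms now: unless something else is named, an energy here is an electronic energy at ωB97M-V/def2-TZVP on geometries from B3LYP-D3(BJ)/def2-SVP in the gas phase, and a barrier is counted from the separated molecules.

On that footing the calculation gives an 18.0 kcal/mol barrier in electronic energy above the separated molecules at ωB97M-V/def2-TZVP//B3LYP-D3(BJ)/def2-SVP in the gas phase.

Now the zero. The two molecules can stand apart, or they can sit together as a complex at the reactant end of the path. That complex is a minimum, and a count can start there. From that minimum the climb to the same saddle point is a 24.1 kcal/mol barrier in electronic energy above the complex of the two partners at ωB97M-V/def2-TZVP//B3LYP-D3(BJ)/def2-SVP in the gas phase.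

How far apart do the two zeros lie? Counted from the complex of the two partners the barrier in electronic energy at B3LYP-D3(BJ)/def2-SVP in the gas phase is 7.5 kcal/mol higher than counted from the separated molecules. One caution: in a basis of this size each partner borrows the other's basis functions once the two are close, which lowers the complex and the transition state by a few kcal/mol against the separated molecules (basis-set superposition).

Next comes the method. I keep every geometry fixed and change only the way the energy is evaluated.

On the geometries optimised at B3LYP-D3(BJ)/def2-SVP, the saddle point's and those of the minima on both sides, the barrier in electronic energy above the separated molecules in the gas phase comes to 13.3 kcal/mol at B3LYP-D3(BJ)/def2-SVP, 23.7 kcal/mol at B3LYP/6-31G(d), 10.4 kcal/mol at PBE0-D3(BJ)/def2-SVP and 18.0 kcal/mol at ωB97M-V/def2-TZVP.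

I want two of those gaps spelled out as shifts. Going from B3LYP-D3(BJ)/def2-SVP to B3LYP/6-31G(d)//B3LYP-D3(BJ)/def2-SVP, in electronic energy in the gas phase, raises the barrier, counted from the separated molecules, by 10.4 kcal/mol. Going from B3LYP-D3(BJ)/def2-SVP to PBE0-D3(BJ)/def2-SVP//B3LYP-D3(BJ)/def2-SVP, in electronic energy in the gas phase, lowers the barrier, counted from the separated molecules, by 2.9 kcal/mol.

That leaves the question of where the step leads.

The step has a reaction energy of -15.8 kcal/mol in electronic energy between the minima at the two ends of the path at B3LYP-D3(BJ)/def2-SVP in the gas phase.

It has a reaction energy of -23.0 kcal/mol in electronic energy between the minima at the two ends of the path at ωB97M-V/def2-TZVP//B3LYP-D3(BJ)/def2-SVP in the gas phase.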